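The forecaster had before it the two drawn structures, the list of bonds that change, the level of theory and the medium. It had no energy, no distance and no bond order from any calculation. The starting material is `[NH2:6]c1[cH:4][nH:1][c:2](O)[cH:5]1`, a five-membered ring holding the nitrogen N1, with a hydroxyl group on C2 and an amino group, N6, on the carbon that lies between C5 and C4. The product is `[NH-]C(O)=CC1=C[NH2+]1`.

What has to happen can be read from the drawings. The ring bond C4-N1 breaks, and the five-membered ring is opened. The bond N6-C4 forms, and this closes a three-membered ring made of N6, C4 and the carbon that carried the amino group. In the product N6 holds two hydrogens and a formal positive charge, while N1 keeps one hydrogen and a formal negative charge and remains attached to C2.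

How high would the climb be? The forecaster reasoned that separated charges would be costly in a medium that offers nothing to stabilise them. It reasoned further that giving up the cyclic conjugation of the five-membered ring and building a three-membered ring in its place would add to that cost. The two substituents were thought to help somewhat, but the forecaster judged that they could not make up for the charge separation. The reaction was therefore expected to cost a great deal of energy, and the barrier was guessed accordingly.

Where on the path would the saddle point lie? The forecaster argued that a step so costly in energy should have a late transition state, with the old bond expected to be largely gone and the new one largely made. It pictured N6 swinging in toward C4 while the ring bond stretched. The forming bond was expected to stay somewhat stretched beyond an ordinary carbon-nitrogen single bond, and the breaking bond was expected to be opened widely.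

Now the geometry of the calculation. The ring bond starts as C4-N1 measuring 1.40 Å at the reactant end of the path. At the saddle point the calculation gives N6-C4 at 1.88 Å and C4-N1 at 2.62 Å at the transition state. The new bond ends as N6-C4 measuring 1.54 Å at the product end of the path.

How far has each bond gone in electronic terms? Here by bond order is meant the Wiberg bond order in the IAO basis, by charge the IAO charge, at B3LYP-D3(BJ)/def2-SVP. The calculation finds N6-C4 with a bond order of 0.51 at the transition state and C4-N1 with a bond order of 0.14. Counted as progress, N6-C4 stands at 57% of its change in bond order, and C4-N1 stands at 91% of its change in bond order. On the sequence, along the path N6-C4 lags behind C4-N1, and along the path the bonds change in one stage. The neighbouring bonds respond as well: the calculation gives N1-C2 with a bond order of 1.73 at the transition state and C2-C5 with a bond order of 1.10.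

Where does the charge go? The departing nitrogen begins as N1 with a charge of -0.24 e at the reactant end of the path, and the calculation then gives N1 with a charge of -0.52 e at the transition state. The attacking nitrogen begins as N6 with a charge of -0.50 e at the reactant end of the path, and the calculation then gives N6 with a charge of -0.39 e at the transition state.

Now the energies. A word on convention comes ahead of them: energies are given in electronic energy at ωB97M-V/def2-TZVP//B3LYP-D3(BJ)/def2-SVP in the gas phase, unless something else is named, and a barrier is counted from the minimum at the reactant end of the path. For the whole step the calculation gives a reaction energy of 79.6 kcal/mol in electronic energy between the minima at the two ends of the path at ωB97M-V/def2-TZVP//B3LYP-D3(BJ)/def2-SVP in the gas phase. As for the climb, and how it depends on the method, on this one geometry the barrier in electronic energy above the minimum at the reactant end of the path in the gas phase comes to 87.1 kcal/mol at B3LYP-D3(BJ)/def2-SVP, 87.4 kcal/mol at M06-2X/def2-TZVP and 85.0 kcal/mol at ωB97M-V/def2-TZVP.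

There remain the four guesses, taken one at a time. On the height of the climb: the blind forecast of 75.0 kcal/mol for the barrier in electronic energy above the minimum at the reactant end of the path at ωB97M-V/def2-TZVP//B3LYP-D3(BJ)/def2-SVP in the gas phase came out 10.0 kcal/mol too low. On the place of the saddle point along the path: the blind forecast that the transition state would be late holds: this is a late transition state. On the bond that closes the small ring: the blind forecast of 1.75 Å for N6-C4 at the transition state came out 0.13 Å too short, which counts as a hit. On the bond that opens the old ring: the forecast of 2.15 Å for C4-N1 came out 0.47 Å too short.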